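How high is the climb when a ruthenium complex passes hydrogen to a ketone on a bridged bicycle? Here is the step, for you to read with me: `Clc1ncnc2c1ncn2[C@@H]1C[C@H]2C[C@@H]1[C:6](=[O:4])C2.[RuH:1]1<-2<-3<-4<-5<-6(<-[NH:5](C)CC[O]1)<-[cH]1[cH]6[cH]2[cH]3[cH]4[cH]51>>Clc1ncnc2c1ncn2[C@@H]1C[C@H]2C[C@@H]1[C@@H:6]([OH:4])C2.[Ru:1]<-1<-2<-3<-4<-56(<-[cH]7[cH]5[cH]4[cH]1[cH]2[cH]73)[N:5](C)CC[O]6`

As drawn, the step is a transfer of two hydrogens, one from ruthenium and one from nitrogen, to a carbonyl group. In the drawing C6-H1 and O4-H5 form while Ru1-H1 and N5-H5 break. The origin of energies and coordinates is a neural network potential, OrbMol v2. An arrow in the drawing shows a ligand atom that lends electrons to the metal, and arrows from neighbouring carbons stand for one side-on hold. At the start Ru1 bears benzene and an amino alkoxide. H1 sits on Ru1 itself, and H5 sits on N5, an amine nitrogen that also bears a methyl group. On the other partner, C6 is the carbonyl carbon of the bicycle and O4 is its oxygen, while a chloropurine hangs from the bicycle through a ring nitrogen.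

The forecaster saw the drawing, the kind of step, the method and a note on the starting form, but no number. The forecaster judged the metal electron-rich from its ligands, and it paired a strongly donating hydride H1 with a fairly acidic proton H5. It reasoned that this pairing pointed to a concerted outer-sphere transfer through a cyclic arrangement, with the ketone staying off the metal. It expected the alkoxide oxygen to push electron density into the metal, sharpening the hydride and supporting the unsaturated product with its short Ru1-N5 bond. It also reasoned that taking C6 from flat to tetrahedral would relieve ring angle strain, making this carbonyl a readier hydride acceptor than an open ketone. Against that it weighed the steric cost of the bulky purine group on one face, though it allowed that this group might offer weak contacts with the benzene ring or the amine. It pictured a hydrogen-bonded pair before the step, with H5 already held by O4, and judged that this would cost some of the barrier while leaving the step low. It expected hydride transfer to lead and proton transfer to follow within a single asynchronous step, with H1 clearly on its way at the saddle point and the soft metal bond stretched only moderately.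

Now for the calculation. OrbMol v2 aims to copy ωB97M-V/def2-TZVPD, and a small network trained at that level on like steps corrected the electronic energies. The two drawn molecules form one complex at the start and at the end. Numbers mean gas-phase electronic energy, counted from the first minimum. The computation yields a climb of 13.3 kcal/mol to the saddle point. Just one starting arrangement and conformer of the partners was followed. For the barrier the forecast stood at 9.0 kcal/mol, 4.3 kcal/mol too low. End minus start is -0.1 kcal/mol, too little to call one the lower. The electronic energies include no zero-point energy, while a hydrogen moves in this step.

Turn next to the geometry, starting with H1. At the transition state C6-H1 measures 1.20 Å, and Ru1-H1 is 1.94 Å at the transition state. On C6-H1 in the transition structure the forecaster gave 1.55 Å, which is 0.35 Å too long. For Ru1-H1 at the transition state the guess stood at 1.78 Å, 0.16 Å too short. Then comes H5, the proton. O4-H5 is 1.35 Å at the saddle, and at the transition state N5-H5 reads 1.16 Å. The hydride still bridges metal and carbon at the saddle point, nearer to carbon, while the proton is on the move. The angle Ru1-H1-C6 measures 153° at the saddle, and at the transition state the angle N5-H5-O4 comes to 171°. O4-C6 is 1.33 Å at the saddle, and Ru1-N5 reads 2.10 Å in the transition structure. Bond lengths at the start and the end are left out, as too few were checked. A stop on the way, at an ion pair in which only the hydride has moved, is not ruled out by this method, and it would mean a second saddle point. The remaining steps of the cycle were not computed.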